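How high is the barrier of the step `c12c(O)cc3c(c1oc1c([C@@H](Oc4c-1cc(c(OC[CH:4]=[CH2:9])[c:2]4)O)C=C(C)C)c2=O)C=CC(C)(C)O3>>CC(=C[C@@H]1Oc2c(-c3c1c(c1c(o3)c3c(cc1O)OC(C)(C=C3)C)=O)cc(O)c1[c:2]2[C@@H:4](CO1)[CH2:9])C`, and how long is the forming C4-C2 bond at its transition state?

The radical centre C2 is a benzene ring carbon that carries no hydrogen as drawn, and it is flanked by the carbon bearing the allyloxy oxygen and by the carbon bearing the oxygen of the neighbouring ring. The allyl group runs from that allyloxy oxygen through a methylene to C4, the internal alkene carbon, and C9 is the terminal methylene. Across the step C4-C2 forms and C9-C4 turns into a single bond. The drawn product has its radical on C9. The drawing shows an attack of an aryl radical on an allyl group that makes a five-membered ring.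

The forecaster reasoned that an aryl radical is very reactive and that the new bond should be much stronger than the alkene pi bond lost. It expected an early transition state with a long forming bond. The tether was expected to pull C4-C2 in slightly. The barrier should come from bending the forming ring, from rotating the allyl arm and from the intrinsic cost of radical addition.

The saddle point of this closure shows C4-C2 of length 2.40 Å in the transition state. The guess of 2.30 Å for C4-C2 proved 0.10 Å too short. The alkene bond shows C9-C4 at 1.32 Å at the start of the path, a C9-C4 distance of 1.34 Å at the saddle point and a C9-C4 distance of 1.48 Å at the product end of the path. The new bond shows a C4-C2 distance of 1.52 Å at the product end of the path.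

Now the energy: barriers start from the minimum on the reactant side, in gas-phase electronic energy. A neural network potential named OrbMol v2 produced the energies and structures. The closure has a barrier of 1.5 kcal/mol. The blind forecast of 5.5 kcal/mol for the barrier came out 4.0 kcal/mol too high. The ring-closed product comes with a reaction energy of -36.3 kcal/mol, from one end of the path to the other. A single initial conformer lies behind the barrier. The potential was trained to match ωB97M-V/def2-TZVPD.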